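`C1CC1[N+:3](=[CH2:1])[O-:6].C[C:2](C)=[S:8]`

Here is the single change: the group on N3. In one member it is cyclopropyl, in the other ethyl, and nothing else differs. You can read the cyclopropyl reaction from `C1CC1[N+:3](=[CH2:1])[O-:6].C[C:2](C)=[S:8]>>C[C:2]1(C)[O:6][N:3](C2CC2)[CH2:1][S:8]1`. The ethyl member starts from `C=[N+]([O-])CC` and meets the same partner, `CC(C)=S`, to give `CCN1CSC(C)(C)O1`.

Where does the group sit relative to the reacting atoms? Walk around the product ring: C1, S8, C2, O6, N3, five atoms. Two bonds form, C1-S8 and O6-C2, while S8-C2 and C1-N3 each drop to a single bond. N3 is bonded to both C1 and O6, the atoms that carry the new bonds, and the varied group hangs directly on N3. The change stands on the ring itself.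

What does the swap do to the barrier? What does it do to each new bond? And where does the step end? For the energies, barriers are counted from the separated molecules; unless something else is named they are given in electronic energy, in the gas phase, at ωB97M-V/def2-TZVP//B3LYP-D3(BJ)/def2-SVP. From the ethyl member to the cyclopropyl member the barrier in electronic energy above the separated molecules at ωB97M-V/def2-TZVP//B3LYP-D3(BJ)/def2-SVP in the gas phase goes up by 1.8 kcal/mol, from -2.0 kcal/mol to -0.2 kcal/mol.

Now open the two transition states and judge them for yourself. What do the two new bonds measure? The ethyl member shows C1-S8 at 2.57 Å and O6-C2 at 2.06 Å at the transition state of the ethyl member, and the cyclopropyl member shows C1-S8 at 2.57 Å and O6-C2 at 2.01 Å at the transition state of the cyclopropyl member. Take O6-C2 on its own. O6-C2 at the transition state of the cyclopropyl member, 2.01 Å, is shorter than that bond at the transition state of the ethyl member, 2.06 Å.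

Bring in bond orders now: bond orders are Wiberg bond orders in the IAO basis, at B3LYP-D3(BJ)/def2-SVP. The two members are about the same in the C1-S8 distance, the mean share of their change in bond order that the two forming bonds have made and the synchronicity, all at the transition state. Where do the two stand along the path? The transition state is early in both members.

Where does the step end? The reaction energy in electronic energy between the separate, relaxed molecules of the two sides at ωB97M-V/def2-TZVP//B3LYP-D3(BJ)/def2-SVP in the gas phase for the ethyl member, -31.5 kcal/mol, and that for the cyclopropyl member, -32.5 kcal/mol, are about the same. One last pair of barriers is yours to weigh against the pair you met at the start. The barrier in electronic energy above the separated molecules at B3LYP-D3(BJ)/def2-SVP in the gas phase for the ethyl member, -6.1 kcal/mol, is lower than that for the cyclopropyl member, -4.6 kcal/mol.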